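`[CH3:4][OH:9].CC(C)(c1cccc(F)c1)[CH:7]=[O:6]`

Next to the aldehyde carbon C7 sits a carbon that carries two methyl groups and a phenyl ring with fluorine at the meta position, and that carbon bears no hydrogen of its own; at the other reacting carbon, C4, there is nothing but hydrogens and the oxygen O9: `[CH3:4][OH:9].CC(C)(c1cccc(F)c1)[CH:7]=[O:6]>>[CH2:4]=[O:9].CC(C)(c1cccc(F)c1)[CH2:7][OH:6]`. The step drawn here, read from left to right, is an uncatalysed transfer of two hydrogens from an alcohol to a carbonyl group.

The alcohol is methanol, `[CH3:4][OH:9]`. Its carbon C4 carries three hydrogens; one of them, H4, takes part in the step, and the other two stay on C4. Its oxygen O9 carries H9. The carbonyl partner is the aldehyde `CC(C)([CH:7]=[O:6])c1cccc(F)c1`. Here C7 holds one hydrogen, the double bond to O6 and the bond to the carbon with the two methyl groups and the ring, and O6 has no hydrogen at all. Neither molecule carries a formal charge.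

Two bonds break and two form. On the carbon side, H4-C4 breaks and H4-C7 forms, which takes H4 from one carbon to the other. On the oxygen side, O9-H9 breaks and H9-O6 forms, which takes H9 from one oxygen to the other. The carbon-oxygen bond of the alcohol, C4-O9, rises to a double bond, and C7-O6 drops to a single bond. The two methyl groups, the ring and the fluorine take no part in any of these changes.

Out come formaldehyde, `[CH2:4]=[O:9]`, in which C4 bears two hydrogens and a double bond to O9, and the primary alcohol `CC(C)([CH2:7][OH:6])c1cccc(F)c1`, in which C7 bears two hydrogens, the former H4 among them, and O6 bears the former H9.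

Barriers from the separated molecules, in electronic energy, in the gas phase, on geometries optimised at B3LYP-D3(BJ)/def2-SVP. This step's barrier is 29.1 kcal/mol at M06-2X/def2-TZVP and 30.6 kcal/mol at ωB97M-V/def2-TZVP: it moves by +1.5 kcal/mol. Among the 92 steps of its class computed alike the median move is +1.3 kcal/mol; between +0.9 kcal/mol and +1.6 kcal/mol lie eight of ten: this step lies inside that span. What to allow for on a next step of this class computed alike: 0.4 kcal/mol around the barrier at M06-2X/def2-TZVP with the class's median added, as in eight of ten or more of these steps. For this step the sum is 30.4 kcal/mol and the barrier at ωB97M-V/def2-TZVP 30.6 kcal/mol: 0.2 kcal/mol apart, within the allowance; without the median added the miss is 1.5 kcal/mol; this step is itself among the 92 steps counted.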